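Two molecules meet here: the nitrone `CC[N+:4](=[CH2:3])[O-:8]`, with an ethyl group on N4 and a bare methylene end at C3, and a cyclopentene that carries one group on its double bond. In the nitro member the cyclopentene is `O=[N+]([O-])[C:9]1=[CH:2]CCC1`, and in the trifluoromethyl member it is `FC(F)(F)[C:9]1=[CH:2]CCC1`. The double bond joins C2, which bears a hydrogen, to C9, which bears the group. The varied group therefore sits directly on an atom that gains a bond. The nitro member is drawn as `CC[N+:4](=[CH2:3])[O-:8].O=[N+]([O-])[C:9]1=[CH:2]CCC1>>CC[N:4]1[CH2:3][C@@H:2]2CCC[C@:9]2([N+](=O)[O-])[O:8]1`. C3-C2 forms at one carbon of the double bond and O8-C9 forms at the other. The new ring holds C3, N4, O8, C9 and C2, five atoms, and it shares C2 and C9 with the old ring.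

From the structures, the forecaster reasoned that a nitrone of this kind should react fastest with electron-poor alkenes. It reasoned that the nitro group would lower the acceptor orbital of the alkene strongly and would conjugate directly with C9. The forecaster expected the trifluoromethyl group to withdraw by induction alone, and it thought that this group would lower the orbital by less. The forecaster concluded that the nitro member would have the lower barrier, and it guessed a figure for the gap between the two barriers.

The level is ωB97M-V/def2-TZVP//B3LYP-D3(BJ)/def2-SVP in the gas phase, the energies are given in electronic energy and a barrier is counted from the separated molecules, unless something else is named. The blind forecast that the nitro member would have the lower barrier holds: the barrier in electronic energy above the separated molecules at ωB97M-V/def2-TZVP//B3LYP-D3(BJ)/def2-SVP in the gas phase for the trifluoromethyl member, 13.3 kcal/mol, is higher than that for the nitro member, 9.5 kcal/mol. As for the size of the difference, the blind forecast of 5.0 kcal/mol for the gap by which the nitro member would lie below the other, both barriers taken in electronic energy above the separated molecules at ωB97M-V/def2-TZVP//B3LYP-D3(BJ)/def2-SVP in the gas phase, came out 1.2 kcal/mol too large, which counts as a hit. In the calculation, the barrier in electronic energy above the separated molecules at ωB97M-V/def2-TZVP//B3LYP-D3(BJ)/def2-SVP in the gas phase of the nitro member lies 3.8 kcal/mol below that of the trifluoromethyl member.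

What do the two transition states look like? By bond order is meant the Wiberg bond order in the IAO basis, by charge the IAO charge, at B3LYP-D3(BJ)/def2-SVP. The transition state is early in both members.

How long is O8-C9, the bond closing on the carbon that carries the group? In the optimised structures, O8-C9 at the transition state of the trifluoromethyl member, 2.14 Å, is shorter than that bond at the transition state of the nitro member, 2.28 Å.

What of C3-C2, at the other carbon of the double bond? Here C3-C2 at the transition state of the trifluoromethyl member, 2.11 Å, is longer than that bond at the transition state of the nitro member, 2.01 Å. At the transition state of the nitro member, C3-C2 is further along than O8-C9.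

What charge sits on C9, the atom bearing the group? At that carbon, the charge on C9 at the transition state of the nitro member, 0.07 e, is more positive than that at the transition state of the trifluoromethyl member, 0.00 e. The two members are about the same in the charge on C3 and the charge on O8, all at the transition state.

Where does the step end? The nitro member closes to `CCN1C[C@@H]2CCC[C@]2([N+](=O)[O-])O1` and the trifluoromethyl member to `CCN1C[C@@H]2CCC[C@]2(C(F)(F)F)O1`. At that end of the path, the reaction energy in electronic energy between the separate, relaxed molecules of the two sides at ωB97M-V/def2-TZVP//B3LYP-D3(BJ)/def2-SVP in the gas phase for the trifluoromethyl member, -38.5 kcal/mol, is higher than that for the nitro member, -41.4 kcal/mol.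

One more pair of barriers stands beside the first: the barrier in electronic energy above the separated molecules at B3LYP-D3(BJ)/def2-SVP in the gas phase for the trifluoromethyl member, 6.3 kcal/mol, is higher than that for the nitro member, 2.0 kcal/mol.

How does the barrier go with the C3-C2 distance at the transition state?

In this pair the lower barrier in electronic energy above the separated molecules at ωB97M-V/def2-TZVP//B3LYP-D3(BJ)/def2-SVP in the gas phase goes with the shorter C3-C2 distance at the transition state.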